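Exam question: for the step `C[Si](C)(C)c1cnc[c:7]([N:2]=[N+:6]=[N-:9])[n:4]1>>C[Si](C)(C)c1cnc[c:7]2[n:2][n:6][n:9][n:4]12`, how high is the barrier at each of four levels of theory, and how far does that number differ from level to level?

One bond has to be made, N4-N9, and no bond is drawn as broken. The azide chain N2, N6, N9 hangs on C7, and N4 is the ring nitrogen bonded to C7. N9, the terminal nitrogen of that chain, is the atom that N4 has to reach. The product holds a new five-membered ring of C7, N2, N6, N9 and N4, and this ring shares C7 and N4 with the six-membered ring that carries the trimethylsilyl group. C7-N2, drawn single in the reactant, gains double-bond character. The step drawn here, read from left to right, is an azide-tetrazole ring closure.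

The saddle point of this closure and the minima on both sides were optimised at B3LYP-D3(BJ)/def2-SVP in gas phase, and every other level is a single point on those structures. Two of the three other levels keep the functional of the optimisation and differ from it in basis set. The third has another functional and the basis set of the second. What does going to each of them do to the barrier, and what value stands at each level? Throughout, energies are given in electronic energy at B3LYP-D3(BJ)/def2-SVP in the gas phase and a barrier is counted from the reactant at its lowest located minimum, unless something else is named.

Beginning with the basis sets, in electronic energy in the gas phase, the change from B3LYP-D3(BJ)/def2-SVP to B3LYP-D3(BJ)/6-31G(d)//B3LYP-D3(BJ)/def2-SVP lowers the barrier, counted from the reactant at its lowest located minimum, by 2.8 kcal/mol. The second basis set comes next: in electronic energy in the gas phase, the change from B3LYP-D3(BJ)/def2-SVP to B3LYP-D3(BJ)/def2-TZVP//B3LYP-D3(BJ)/def2-SVP moves the barrier, counted from the reactant at its lowest located minimum, by 0.1 kcal/mol: the two values count as about the same. Then comes the other functional: in electronic energy in the gas phase, the change from B3LYP-D3(BJ)/def2-SVP to ωB97X-D/def2-TZVP//B3LYP-D3(BJ)/def2-SVP raises the barrier, counted from the reactant at its lowest located minimum, by 1.8 kcal/mol.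

Now the barriers themselves, in the same order of levels. The optimisation's own level assigns the closure a barrier of 18.7 kcal/mol at B3LYP-D3(BJ)/def2-SVP in the gas phase, in electronic energy, above the reactant at its lowest located minimum. The first single point assigns it a barrier of 15.9 kcal/mol at B3LYP-D3(BJ)/6-31G(d)//B3LYP-D3(BJ)/def2-SVP in the gas phase, in electronic energy, above the reactant at its lowest located minimum. The second single point assigns it a barrier of 18.6 kcal/mol at B3LYP-D3(BJ)/def2-TZVP//B3LYP-D3(BJ)/def2-SVP in the gas phase, in electronic energy, above the reactant at its lowest located minimum. The third single point assigns it a barrier of 20.5 kcal/mol at ωB97X-D/def2-TZVP//B3LYP-D3(BJ)/def2-SVP in the gas phase, in electronic energy, above the reactant at its lowest located minimum.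

Where does the product lie relative to the reactant at these levels? The optimisation's own level has a -3.1 kcal/mol reaction energy at B3LYP-D3(BJ)/def2-SVP in the gas phase, in electronic energy, between the reactant and the product, each at its lowest located minimum. The first single point has a -6.7 kcal/mol reaction energy at B3LYP-D3(BJ)/6-31G(d)//B3LYP-D3(BJ)/def2-SVP in the gas phase, in electronic energy, between the reactant and the product, each at its lowest located minimum. The second single point has a -2.8 kcal/mol reaction energy at B3LYP-D3(BJ)/def2-TZVP//B3LYP-D3(BJ)/def2-SVP in the gas phase, in electronic energy, between the reactant and the product, each at its lowest located minimum. The third single point has a -7.1 kcal/mol reaction energy at ωB97X-D/def2-TZVP//B3LYP-D3(BJ)/def2-SVP in the gas phase, in electronic energy, between the reactant and the product, each at its lowest located minimum.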